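`COC(=O)[N-:1]/[N+:5](C)=[N:6]/C.c1cc([C:8]#[CH:9])co1>>COC(=O)[N:1]1[N:5](C)[N:6](C)[CH:9]=[C:8]1c1ccoc1`

`COC(=O)[N-:1]/[N+:5](C)=[N:6]/C.c1coc([C:8]#[CH:9])n1>>COC(=O)[N:1]1[N:5](C)[N:6](C)[CH:9]=[C:8]1c1ncco1`

The pair shown is made of two reactions of a single class: each time, from left to right as drawn, a 1,3-dipolar cycloaddition of an azimine to an alkyne.

Both reactions share one left-hand partner and one set of bond changes. In the 3-furyl member and the oxazol-2-yl member alike, the left-hand side holds the azimine, an open chain of three nitrogens: N1 carries the negative formal charge and a methoxycarbonyl group, N5 carries the positive formal charge and a methyl group, and N6, joined to N5 by a double bond, carries another methyl group. Beside it stands a terminal alkyne whose triple bond joins C8 to C9, with a hydrogen on C9. The right-hand side of each reaction is a single neutral molecule with a five-membered ring of N1, N5, N6, C9 and C8. Two bonds are new there: N6-C9 and N1-C8. No pair of atoms loses its bond. N6-N5 drops to a single bond, C9-C8 drops to a double bond, and the formal charges on N1 and N5 are gone. The changed group stands on C8, an atom whose bonds change, on both sides of each reaction. In the 3-furyl member it is a five-membered ring with one oxygen, attached through a carbon one atom removed from that oxygen. In the oxazol-2-yl member it is a five-membered ring with an oxygen and a nitrogen, attached through the carbon between the two.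

For both members the reaction energy is taken between the separate, relaxed molecules of the two sides, right-hand side less left-hand side; neither the kind of energy nor the medium changes: each number is an electronic reaction energy in the gas phase; the structures of reactants and products were optimised once, at B3LYP-D3(BJ)/def2-SVP, and both levels use them; lower means further towards the negative; at 1.0 kcal/mol or less apart, two reaction energies are too close to call. At M06-2X/def2-TZVP the reaction energy of the 3-furyl member is -59.3 kcal/mol and that of the oxazol-2-yl member -62.5 kcal/mol: the oxazol-2-yl member is lower in reaction energy by 3.2 kcal/mol. At ωB97M-V/def2-TZVP the 3-furyl member shows a reaction energy of -61.6 kcal/mol, the oxazol-2-yl member one of -65.1 kcal/mol, so that the oxazol-2-yl member lies 3.5 kcal/mol lower. The oxazol-2-yl member's reaction energy less the 3-furyl member's equals the energy of an exchange on paper, in which the oxazol-2-yl member's reaction runs forwards and the 3-furyl member's backwards. The 3-furyl member's reaction energy shifts by -2.3 kcal/mol between M06-2X/def2-TZVP and ωB97M-V/def2-TZVP; the oxazol-2-yl member's shifts by -2.6 kcal/mol: the difference goes from -3.2 kcal/mol to -3.5 kcal/mol, a change of 0.3 kcal/mol. In this class, where 590 pairs of 390 reactions are counted, the median shift of a reaction energy is 2.8 kcal/mol in size, the median change of a difference 0.3 kcal/mol; eight in ten differences change by 0.7 kcal/mol or less; of 488 pairs with a lower member at M06-2X/def2-TZVP, that member is still the lower at ωB97M-V/def2-TZVP in 459, the other one in none, and the call is too close in 29; the pairs counted for the class include this pair. Looking ahead to the next pair of this class, estimate the difference at ωB97M-V/def2-TZVP by the one at M06-2X/def2-TZVP; eight times out of ten the two lie within 0.7 kcal/mol; the ranking is kept in 459 of 488 ranked pairs; for a single reaction energy the median shift is 2.8 kcal/mol: at least twice a difference's 0.3 kcal/mol; whether either level is right in itself, these counts do not say. The rule, applied to this pair, misses by 0.3 kcal/mol, within the 0.7 kcal/mol allowed; at M06-2X/def2-TZVP as at ωB97M-V/def2-TZVP, the lower reaction energy belongs to the oxazol-2-yl member.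

How often such an estimate holds was counted on some computed cases of the class; for further cases it may hold less often.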